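In `C[S:8]CC1CCC1.C#C[CH2:6][Br:9]>>C#C[CH2:6][S@@+:8](C)CC1CCC1.[Br-:9]`, S8 carries a methyl group and a methylene group, and C6 carries the bromine atom Br9 and a carbon of the terminal alkyne. That methylene leads on to a ring of four carbons. On the left both molecules are neutral; on the right S8 bears a positive formal charge and three carbon groups, and Br9 stands alone as the anion. S8-C6 forms and C6-Br9 breaks. As drawn, from left to right, this step is a bimolecular alkylation of a sulfide by an alkyl halide to a sulfonium salt.

How high is the climb for this step? Which kind of energy does a quoted barrier belong to, and from which point is it counted?

Throughout, barriers are counted from the separated molecules; unless something else is named they are given in electronic energy, in a conductor-like polarizable continuum model of acetonitrile, at ωB97M-V/def2-TZVP//B3LYP-D3(BJ)/ma-def2-SVP (with p functions on hydrogen); the geometries were optimised in that medium too. The calculation gives the step a 15.6 kcal/mol barrier in electronic energy above the separated molecules at ωB97M-V/def2-TZVP//B3LYP-D3(BJ)/ma-def2-SVP (with p functions on hydrogen) in a conductor-like polarizable continuum model of acetonitrile. Next in line comes a 15.9 kcal/mol barrier in electronic energy with zero-point energy above the separated molecules at ωB97M-V/def2-TZVP//B3LYP-D3(BJ)/ma-def2-SVP (with p functions on hydrogen) in a conductor-like polarizable continuum model of acetonitrile. The enthalpy count yields a 16.1 kcal/mol barrier in enthalpy above the separated molecules at ωB97M-V/def2-TZVP//B3LYP-D3(BJ)/ma-def2-SVP (with p functions on hydrogen) in a conductor-like polarizable continuum model of acetonitrile. The free-energy count starts with a 27.5 kcal/mol barrier in free energy (harmonic, 1 atm) above the separated molecules at ωB97M-V/def2-TZVP//B3LYP-D3(BJ)/ma-def2-SVP (with p functions on hydrogen) in a conductor-like polarizable continuum model of acetonitrile. The treatment of the low modes brings a 28.5 kcal/mol barrier in free energy (low modes after Grimme, 1 atm) above the separated molecules at ωB97M-V/def2-TZVP//B3LYP-D3(BJ)/ma-def2-SVP (with p functions on hydrogen) in a conductor-like polarizable continuum model of acetonitrile. The standard state of a dissolved species is the reference concentration, or the pressure of the corresponding ideal gas, at which its free energy is quoted. The change of standard state brings a 25.6 kcal/mol barrier in free energy (harmonic, 1 M) above the separated molecules at ωB97M-V/def2-TZVP//B3LYP-D3(BJ)/ma-def2-SVP (with p functions on hydrogen) in a conductor-like polarizable continuum model of acetonitrile. Both changes applied at once bring a 26.6 kcal/mol barrier in free energy (low modes after Grimme, 1 M) above the separated molecules at ωB97M-V/def2-TZVP//B3LYP-D3(BJ)/ma-def2-SVP (with p functions on hydrogen) in a conductor-like polarizable continuum model of acetonitrile.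

Every count so far has started from the separated molecules. The reactant end of the path is a minimum of its own, the complex of the two partners, and a count can start there as well. The saddle point then carries an 18.5 kcal/mol barrier in electronic energy above the complex of the two partners at ωB97M-V/def2-TZVP//B3LYP-D3(BJ)/ma-def2-SVP (with p functions on hydrogen) in a conductor-like polarizable continuum model of acetonitrile. The free energy on that zero comes to a 20.7 kcal/mol barrier in free energy (harmonic, 1 M) above the complex of the two partners at ωB97M-V/def2-TZVP//B3LYP-D3(BJ)/ma-def2-SVP (with p functions on hydrogen) in a conductor-like polarizable continuum model of acetonitrile. How far apart do the two zeros lie? Counted from the complex of the two partners the barrier in electronic energy at B3LYP-D3(BJ)/ma-def2-SVP (with p functions on hydrogen) in a conductor-like polarizable continuum model of acetonitrile is 3.8 kcal/mol higher than counted from the separated molecules. One caution: in a basis of this size each partner borrows the other's basis functions once the two are close, which lowers the complex and the transition state by a few kcal/mol against the separated molecules (basis-set superposition).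

Where does the step lead? At the product end stand `C#CC[S@@+](C)CC1CCC1` and `[Br-]`. The path has a -10.7 kcal/mol reaction energy in electronic energy between the minima at the two ends of the path at B3LYP-D3(BJ)/ma-def2-SVP (with p functions on hydrogen) in a conductor-like polarizable continuum model of acetonitrile. It also has a -10.8 kcal/mol reaction energy in electronic energy between the minima at the two ends of the path at ωB97M-V/def2-TZVP//B3LYP-D3(BJ)/ma-def2-SVP (with p functions on hydrogen) in a conductor-like polarizable continuum model of acetonitrile.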